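Notes to self, reactant end of the path, with every bond still as drawn. The whole step: `[CH:5]#[N+:7][S-:9].CC(=O)O[C:1]1=[CH:6]CCCC1>>CC(=O)O[C@:1]12CCCC[C@H:6]1[S:9][N:7]=[CH:5]2`. As drawn, from left to right, this step is a 1,3-dipolar cycloaddition of a nitrile sulfide to an alkene.

One partner is `[CH:5]#[N+:7][S-:9]`, a chain of three atoms. C5 carries a hydrogen and is triply bonded to N7, N7 has a formal plus charge, and S9 at the other end of the chain has a formal minus charge. The other partner is `CC(=O)O[C:1]1=[CH:6]CCCC1`, a six-membered ring with one double bond, between C1 and C6. C1 carries the ester group through its oxygen, and C6 carries one hydrogen. The other four ring atoms are methylene carbons, drawn alike on both sides of the arrow, and the ester group is drawn alike on both sides too.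

Now the other side of the arrow: `CC(=O)O[C@:1]12CCCC[C@H:6]1[S:9][N:7]=[CH:5]2`. Walk round the new ring atom by atom: C1 to C5, C5 to N7, N7 to S9, S9 to C6, C6 back to C1. The product holds a five-membered ring fused to the six-membered ring, and it carries no formal charges. Two bonds form, C5-C1 and S9-C6. C1-C6 drops to a single bond. C5-N7 is drawn triple in `C#[N+][S-]` and double in `CC(=O)O[C@@:1]12[CH:5]=[N:7][S:9][C@@H:6]1CCCC2`. C1 and C6 are both stereocentres in the product as drawn.

Two things are open: where the transition state sits on the path, and how high it stands.

Energies are given in electronic energy at B3LYP-D3(BJ)/def2-SVP in the gas phase, unless something else is named, and a barrier is counted from the complex of the two partners. Charges are IAO charges and bond orders are Wiberg bond orders in the IAO basis.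

Look at C5-C1 and S9-C6: at 25% of the stretch of the path in which the bonds change the electronic energy at B3LYP-D3(BJ)/def2-SVP in the gas phase is 19.9 kcal/mol above the complex of the two partners, with C5-C1 at 2.26 Å (bond order 0.24), S9-C6 at 2.83 Å (0.21).

Where does the transition state lie on the path? The transition state comes at 30% of the stretch of the path in which the bonds change.

And how far have the two forming bonds come by then? The two forming bonds have made 30% of their change in bond order at the transition state, on average: by that measure (under 40% early, over 60% late) it is early; where it lies on the way, in per cent of the stretch, is another measure.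

How high does the transition state stand? The calculation finds a barrier in electronic energy above the complex of the two partners at B3LYP-D3(BJ)/def2-SVP in the gas phase that comes to 20.2 kcal/mol. Right beside it stands a barrier in electronic energy above the complex of the two partners at ωB97M-V/def2-TZVP//B3LYP-D3(BJ)/def2-SVP in the gas phase that comes to 23.1 kcal/mol.

The path has a single stage.

Look again at C5-C1 and S9-C6: at 99% of the stretch of the path in which the bonds change the electronic energy at B3LYP-D3(BJ)/def2-SVP in the gas phase is 17.9 kcal/mol below the complex of the two partners, with C5-C1 at 1.54 Å (bond order 0.95), S9-C6 at 2.15 Å (0.86).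

The point at 99% of that stretch is not the path's end: its energy stands 13.1 kcal/mol above the minimum at the product end of the path. The step has a reaction energy of -31.0 kcal/mol in electronic energy between the minima at the two ends of the path at B3LYP-D3(BJ)/def2-SVP in the gas phase. On the same geometries the more reliable ωB97M-V/def2-TZVP gives this step a reaction energy of -40.8 kcal/mol.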